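Which groups sit on or next to the reacting atoms of `Fc1ccccc1[C:5]#[N+:3][O-:6].C/[CH:1]=[CH:7]/C=O>>C[C@H:1]1[C:5](c2ccccc2F)=[N:3][O:6][C@@H:7]1C=O`? The left side holds two molecules. In `Fc1ccccc1[C:5]#[N+:3][O-:6]`, C5 carries a phenyl ring, and a fluorine stands on the ring carbon next to the one bonded to C5. C5 is triply bonded to N3, and N3 carries O6. N3 bears a positive formal charge and O6 a negative one. In `C/[CH:1]=[CH:7]/C=O`, C1 and C7 share a double bond. C1 carries a methyl group and one hydrogen; C7 carries an aldehyde group and one hydrogen. The methyl and aldehyde groups stand trans across that double bond. The right side holds one molecule, `C[C@H:1]1[C:5](c2ccccc2F)=[N:3][O:6][C@@H:7]1C=O`.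

As drawn, from left to right, this step is a 1,3-dipolar cycloaddition of a nitrile oxide to an alkene.

Which bonds are new on the product side? Two bonds form. C5-C1 links the carbon of the nitrile oxide to the alkene carbon with the methyl group. O6-C7 links the oxygen of the nitrile oxide to the alkene carbon with the aldehyde group. These two new bonds close a ring of five atoms: C1, C5, N3, O6 and C7.

Which bonds are gone? No drawn bond breaks. C1-C7 drops to a single bond. C5-N3, triple on the left, is drawn as a double bond on the right.

What else differs at the reacting atoms? The product shows no formal charge on N3 or O6. C1 and C7 are drawn as stereocentres, each with a defined configuration.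

The comparison is of electronic energies in the gas phase; one set of geometries, optimised at B3LYP-D3(BJ)/def2-SVP, serves both levels; each reaction energy is taken between the separate, relaxed molecules of the two sides.

From B3LYP-D3(BJ)/def2-SVP to ωB97M-V/def2-TZVP this step's reaction energy goes from -37.9 kcal/mol to -45.1 kcal/mol: the reaction energy shifts by -7.2 kcal/mol.

For this class (1,539 counted steps), shifts run from -9.6 kcal/mol to -5.8 kcal/mol in eight cases of ten, with a median of -7.2 kcal/mol; this step is among those counted and lies inside that span.

As to a further step of the class, its reaction energy at B3LYP-D3(BJ)/def2-SVP less 7.2 kcal/mol stands for the one at ωB97M-V/def2-TZVP, allowing 2.4 kcal/mol, as far as that span reaches from the median; it is the shift's spread that the margin measures: how near either level comes to the true value is another matter.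

On this step -37.9 kcal/mol less 7.2 kcal/mol gives -45.1 kcal/mol, which is the value computed at ωB97M-V/def2-TZVP to the tenth.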